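`C=C[C:2]([CH:8]=[CH2:3])=[O:9].C/[CH:7]=[CH:5]/C`

Right, structures first. C2 is a carbonyl carbon. It carries O9 and two vinyl groups. One vinyl group is C8 and C3, with C8 on C2 and C3 as the methylene end. C5 and C7 each carry one methyl group, and the two are joined by a trans double bond. Here is the step: `C=C[C:2]([CH:8]=[CH2:3])=[O:9].C/[CH:7]=[CH:5]/C>>C=C[C:2]1=[CH:8][CH2:3][C@@H:7](C)[C@H:5](C)[O:9]1`.

I compare the two sides and commit to the changes. C3-C7 forms. O9-C5 forms. C2-O9 drops to a single bond. C8-C2 rises to a double bond. C3-C8 drops to a single bond. C7-C5 drops to a single bond. The product holds a six-membered ring, and the second vinyl group stays outside it. The step drawn here, read from left to right, is a hetero-Diels-Alder reaction of a heterodiene with an alkene.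

Now the forecaster's view, before any number. The forecaster reasoned that a carbonyl oxygen should be a reluctant diene terminus. It expected an unactivated alkene to add to the barrier. The forecaster expected C3-C7 to change before O9-C5. Two carbon termini should overlap well. A hard, less polarizable carbonyl oxygen should close its bond later. The forecaster thought a true intermediate implausible with a simple dialkyl alkene. A single transition state in one continuous stage was expected. That transition state should lie roughly midway between the complex and the product.

I put that aside and walk the path. I need the convention now: here the level is B3LYP-D3(BJ)/def2-SVP in the gas phase, energies are told in electronic energy and a barrier is measured from the complex of the two partners, save where something else is named. Bond orders are Wiberg bond orders in the IAO basis and charges are IAO charges.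

Where does the transition state lie? 47% of the stretch of the path in which the bonds change lies before the transition state. I look at C3-C7 and O9-C5 there. At 47% of the stretch of the path in which the bonds change, the electronic energy at B3LYP-D3(BJ)/def2-SVP in the gas phase is 20.7 kcal/mol above the complex of the two partners, with C3-C7 at 2.06 Å (bond order 0.46), O9-C5 at 2.15 Å (0.29).

How high is the climb? The calculation gives a barrier of 26.0 kcal/mol in electronic energy above the complex of the two partners at ωB97M-V/def2-TZVP//B3LYP-D3(BJ)/def2-SVP in the gas phase. Beside it stands a barrier of 20.7 kcal/mol in electronic energy above the complex of the two partners at B3LYP-D3(BJ)/def2-SVP in the gas phase. The blind forecast of 27.0 kcal/mol for the barrier in electronic energy above the complex of the two partners at B3LYP-D3(BJ)/def2-SVP in the gas phase lies 6.3 kcal/mol over the calculated value.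

On the place of the saddle point, the blind forecast that the transition state would be central does not hold: the two forming bonds have made 39% of their change in bond order at the transition state, on average: by that measure (under 40% early, over 60% late) it is early; where it lies on the way, in per cent of the stretch, is another measure.

Do the two forming bonds change together or one after the other? The blind forecast that C3-C7 would change before O9-C5 along the path has the numbers leaning its way: they put C3-C7 ahead, though not by enough on every measure for a firm call.

And the course of the whole path? The forecast that the path would run in one stage holds: along the path the bonds change in one stage.

I go on to C3-C7 and O9-C5 once more. At 74% of the stretch of the path in which the bonds change, the electronic energy at B3LYP-D3(BJ)/def2-SVP in the gas phase is 6.3 kcal/mol above the complex of the two partners, with C3-C7 at 1.70 Å (bond order 0.87), O9-C5 at 1.91 Å (0.63). From the point at 74% of that stretch the energy has 33.7 kcal/mol yet to fall to the minimum at the product end of the path. The step shows a reaction energy of -27.4 kcal/mol in electronic energy between the minima at the two ends of the path at B3LYP-D3(BJ)/def2-SVP in the gas phase.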